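`CCC(=O)C[N+:1]([B-:7](F)(F)[CH2:4][CH:6]=[CH2:5])=[CH2:2]`

Six atoms, N1, C2, C5, C6, C4 and B7, make up the ring in which the bonds change in `CCC(=O)C[N+:1]([B-:7](F)(F)[CH2:4][CH:6]=[CH2:5])=[CH2:2]>>CCC(=O)C[N:1]([B:7](F)F)[CH2:2][CH2:5][CH:6]=[CH2:4]`. As drawn, C5-C2 forms and C4-B7 breaks. C5-C6 drops to a single bond, C6-C4 rises to a double bond, and N1-C2 drops to a single bond. The chain of C4, C6 and C5 thus leaves B7 and is attached to C2 through its other end. Boron keeps both fluorines and its bond to N1.

The two reactions differ in one group, which stands on the methylene carbon attached to N1. In `[CH2:5]=[CH:6][CH2:4][B-:7](F)(F)[N+:1](=[CH2:2])CC(=O)CC` that group is propanoyl, and in `[CH2:5]=[CH:6][CH2:4][B-:7](F)(F)[N+:1](=[CH2:2])Cc1ccco1` it is 2-furyl. The group lies outside the ring: one methylene carbon separates it from N1, and N1 is bonded to C2 and B7. It therefore sits neither on an atom that gains or loses a bond nor next to one.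

What does an exchange at this distance do to the barrier? How long are the forming and breaking bonds at each saddle point, and what charges do the reacting atoms carry? The level is ωB97M-V/def2-TZVP//B3LYP-D3(BJ)/def2-SVP in the gas phase, the energies are given in electronic energy and a barrier is counted from the reactant at its lowest located minimum, unless something else is named. In the calculation, going from the propanoyl member to the 2-furyl member lowers the barrier in electronic energy above the reactant at its lowest located minimum at ωB97M-V/def2-TZVP//B3LYP-D3(BJ)/def2-SVP in the gas phase by 1.4 kcal/mol, from 15.8 kcal/mol to 14.4 kcal/mol.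

C2 and B7, the two ring atoms bonded to N1, belong to C5-C2 and C4-B7, and these bonds come up for inspection next. Charges are IAO charges and bond orders are Wiberg bond orders in the IAO basis, at B3LYP-D3(BJ)/def2-SVP. Across these bonds and the atoms that carry them, the two members are about the same in the C5-C2 distance, the C4-B7 distance, the charge on C5, the charge on C4, the charge on B7 and the charge on C2, all at the transition state. On the position of the saddle point along the path, the transition state is central in both members. In each member the six ring atoms of the saddle point form a boat, lying roughly as in the boat form of cyclohexane.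

Each step ends in a neutral product, `C=CCCN(CC(=O)CC)B(F)F` for the propanoyl member and `C=CCCN(Cc1ccco1)B(F)F` for the 2-furyl member. For these end points, the reaction energy in electronic energy between the reactant and the product, each at its lowest located minimum at ωB97M-V/def2-TZVP//B3LYP-D3(BJ)/def2-SVP in the gas phase for the propanoyl member, -26.1 kcal/mol, and that for the 2-furyl member, -25.7 kcal/mol, are about the same. With the method that supplied the geometries, the barrier in electronic energy above the reactant at its lowest located minimum at B3LYP-D3(BJ)/def2-SVP in the gas phase for the propanoyl member, 11.6 kcal/mol, is higher than that for the 2-furyl member, 10.2 kcal/mol.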